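`C=[C:5]=[CH2:9].ON[CH2:6][OH:1]`

Before trusting any arrow, count the atoms it passes through. The ring in which the bonds change has six members: C5, C9, H1, O1, C6 and H6. It is made of two molecules, `C=[C:5]=[CH2:9]` and `ON[CH2:6][OH:1]`. C5 is the middle carbon of the three-carbon chain and C9 one of its methylene ends. In the other molecule C6 carries H6, the hydroxyl oxygen O1 and a nitrogen that bears a hydroxyl group of its own; O1 carries H1.

What has to happen can be read from the products, `C=[CH:5][CH3:9]` and `ON[CH:6]=[O:1]`. C5-H6 forms and C9-H1 forms. H6-C6 breaks and H1-O1 breaks. C6-O1 rises to a double bond, and C9-C5 drops to a single bond. Two hydrogens cross from one molecule to the other, each to its own carbon.

The drawing leaves several things open. Where do the atoms stand, and what is the energy, at the reactant end of the stretch in which the bonds change? Where on that stretch is the transition state, and how high is it? Do the two new bonds to carbon change together or one after the other? And where do the atoms stand at the product end?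

Two conventions are needed for any of this. For the bonds, by bond order is meant the Wiberg bond order in the IAO basis. For the energies, unless something else is named, an energy here is an electronic energy at B3LYP-D3(BJ)/def2-SVP in the gas phase, and a barrier is counted from the complex of the two partners.

Start at the reactant end, and look at the two gaps that the hydrogens have to cross, set against the two bonds that still hold them. The calculation gives that at 2% of the stretch of the path in which the bonds change the electronic energy at B3LYP-D3(BJ)/def2-SVP in the gas phase is 16.8 kcal/mol above the complex of the two partners, with C5-H6 at 1.86 Å (bond order 0.05), C9-H1 at 1.76 Å (0.09), H6-C6 at 1.11 Å (0.88), H1-O1 at 0.99 Å (0.77).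

The next thing to know is the place of the top. According to the calculation, the transition state lies at 40% of the stretch of the path in which the bonds change. A place on the path is one measure; the state of the bonds is another, and there judged by how far the bond changes have come, the transition state is central. For the height, the calculation gives a 35.0 kcal/mol barrier in electronic energy above the complex of the two partners at B3LYP-D3(BJ)/def2-SVP in the gas phase. A sceptic wants a second opinion on a single number like that, and on the same geometry the calculation gives a 41.5 kcal/mol barrier in electronic energy above the complex of the two partners at ωB97M-V/def2-TZVP//B3LYP-D3(BJ)/def2-SVP in the gas phase.

Now the two hydrogens against each other. How does the pair of new bonds stand at the top? There C9-H1 and C5-H6 are about equally far along at the transition state. Does that picture belong to one point only, or to the whole way? The calculation finds that along the path C9-H1 and C5-H6 change together. As to breaks in the course, the path has a single stage.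

What remains is the product end. The same four distances are the ones to look at, now with the hydrogens on the carbon side, and the energy is again counted from the same complex. The calculation gives that at 98% of the stretch of the path in which the bonds change the electronic energy at B3LYP-D3(BJ)/def2-SVP in the gas phase is -9.8 kcal/mol above the complex of the two partners, with C5-H6 at 1.09 Å (bond order 0.88), C9-H1 at 1.10 Å (0.91), H6-C6 at 1.78 Å (0.06), H1-O1 at 1.85 Å (0.04).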